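Question: which bonds change between which atoms in `CC(C)(C)O[C:4](=[CH2:8])[CH-:7][N+:5](C)=[CH2:2]>>CC(C)(C)O[C:4]1=[CH:7][N:5](C)[CH2:2][CH2:8]1`, and what barrier does the calculation give for this step?

The reacting carbon C8 is a terminal methylene, double-bonded to C4, and C4 carries a tert-butoxy group through its oxygen. The other reacting carbon, C2, is a methylene end double-bonded to N5, and N5 carries a methyl group and the formal positive charge. As drawn, from left to right, this step is a 1,5-electrocyclisation of a C-vinyl azomethine ylide. Between the two reacting ends lie C4, C7 and N5 in a chain, and C7 bears a single hydrogen and the formal negative charge. C2-C8 forms as the one new bond, and it closes a five-membered ring of C2, C8, C4, C7 and N5. C7-C4 rises to a double bond. N5-C2 drops to a single bond, and C4-C8 drops to a single bond. The product carries no formal charge.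

The barriers told here are electronic energies, all at B3LYP-D3(BJ)/def2-SVP; the geometries are those optimised in the gas phase, and a solvent model enters by single-point energies on them; each barrier stands above the reactant at its lowest located minimum. This step's barrier is 10.7 kcal/mol in a conductor-like polarizable continuum model of acetonitrile and 10.1 kcal/mol in the SMD (solvation model based on density) continuum model of acetonitrile; that makes a shift of -0.6 kcal/mol. Across the 169 steps counted in this class, the barrier shifts by a median of -0.5 kcal/mol, in eight of ten steps by -0.6 kcal/mol to -0.3 kcal/mol; this step is one of the counted; it lies at the lower edge of that span. With a further step of the class in view, to get the barrier in the SMD model of acetonitrile, take 0.5 kcal/mol off the one in the conductor-like model of acetonitrile, the margin being 0.2 kcal/mol (so far does the span reach from its median); the margin is on the shift alone, not on how true either model is. On the present step 10.7 kcal/mol less 0.5 kcal/mol comes out at 10.2 kcal/mol; in the SMD model of acetonitrile the calculation finds 10.1 kcal/mol; the gap, 0.1 kcal/mol, lies inside the margin; the barrier in the conductor-like model of acetonitrile, left as it is, lies 0.6 kcal/mol from the value computed in the SMD model of acetonitrile.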